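The forecaster looked at `CC(=O)[N-:3][N+:9](C)=[CH2:7].O=C(C(F)(F)F)[CH:5]=[CH2:4]>>CC(=O)[N:3]1[N:9](C)[CH2:7][CH2:4][C@@H:5]1C(=O)C(F)(F)F` and judged the trifluoroacetyl group on the alkene a powerful acceptor. The step drawn here, read from left to right, is a 1,3-dipolar cycloaddition of an azomethine imine to an alkene. Partner A is `[CH2:7]=[N+:9](C)[N-:3]C(C)=O`, which bears N3, C7 and N9, and partner B is `[CH2:4]=[CH:5]C(=O)C(F)(F)F`, which bears C4 and C5. Reading the drawing: N3 carries an acetyl group, N9 carries a methyl group, and C5 carries the trifluoroacetyl group. The bonds that form are C7-C4 and N3-C5. The product is a five-membered ring with its two nitrogens side by side.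

Back to the forecaster's line of thought, which I want on record before any numbers. It reasoned that the ketone would polarise the alkene and make the terminal carbon C4 the electrophilic site. The forecaster mistook C7 for the nucleophilic end of the dipole, which in an azomethine imine is the terminal nitrogen, arguing that the acetyl group on N3 should draw density away from that nitrogen. C7-C4 was expected to lead at the transition state, while N3-C5 should still be long and trailing. The forecaster thought the acetyl group would have to rotate out of conjugation before N3 could bond. C5 was expected to be the harder carbon to reach, since it would already carry the ketone. The forecaster inferred a small orbital gap from the strong acceptor and the supposedly nucleophilic dipole carbon. It reasoned that this gap would set the barrier measured from the complex of the two partners. The forecaster concluded that the transition state should sit early, because the leading bond would be only partly made and the trailing one would be scarcely begun.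

Now the calculation, and the height of the climb comes up straight away. Unless something else is named, an energy here is an enthalpy at M06-2X/def2-TZVP on geometries from B3LYP-D3(BJ)/def2-SVP in the gas phase and a barrier is counted from the complex of the two partners. One set of structures, the saddle point and the minima on both sides as optimised at B3LYP-D3(BJ)/def2-SVP, gives a barrier in enthalpy above the complex of the two partners in the gas phase of 8.1 kcal/mol at B3LYP-D3(BJ)/def2-SVP, 10.6 kcal/mol at M06-2X/6-31G(d), 6.5 kcal/mol at PBE0-D3(BJ)/def2-TZVP, 12.1 kcal/mol at ωB97M-V/def2-TZVP and 11.8 kcal/mol at M06-2X/def2-TZVP. The blind forecast of 11.0 kcal/mol for the barrier in enthalpy above the complex of the two partners at M06-2X/def2-TZVP//B3LYP-D3(BJ)/def2-SVP in the gas phase came out 0.8 kcal/mol too low, which counts as a hit. Across the full step the calculation has a reaction energy that comes to -31.3 kcal/mol between the minima at the two ends of the path, in enthalpy at M06-2X/def2-TZVP//B3LYP-D3(BJ)/def2-SVP in the gas phase.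

On to the saddle point itself, which is exo, with the trifluoroacetyl carbonyl group s-cis to the reacting C4-C5 double bond. How long are the two forming bonds there? The optimised structure has C7-C4 measuring 2.08 Å at the transition state. The forecast of 2.15 Å for C7-C4 came out 0.07 Å too long, which counts as a hit. For the partner bond on the nitrogen side, the same structure has N3-C5 measuring 2.65 Å. The forecast of 2.60 Å for N3-C5 came out 0.05 Å too short, which counts as a hit. For reference, the finished ring has C7-C4 measuring 1.54 Å at the product end of the path and N3-C5 measuring 1.46 Å.

What does it cost to bring each partner into shape? The computed bill for the dipole side is 11.4 kcal/mol of electronic energy to distort partner A into its transition-state shape at B3LYP-D3(BJ)/def2-SVP in the gas phase. The alkene side needs 7.2 kcal/mol of electronic energy to distort partner B into its transition-state shape at B3LYP-D3(BJ)/def2-SVP in the gas phase. Against these bills stands an electronic interaction energy of -20.9 kcal/mol between the two distorted partners at the transition state at B3LYP-D3(BJ)/def2-SVP in the gas phase.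

Where do the frontier orbitals sit? Partner A has the HOMO of partner A at -6.3 eV at B3LYP-D3(BJ)/def2-SVP and the LUMO of partner A at -1.6 eV at B3LYP-D3(BJ)/def2-SVP. Partner B has the HOMO of partner B at -7.9 eV at B3LYP-D3(BJ)/def2-SVP and the LUMO of partner B at -2.7 eV at B3LYP-D3(BJ)/def2-SVP. Between the two, the gap from the HOMO of partner A to the LUMO of partner B at B3LYP-D3(BJ)/def2-SVP, 3.6 eV, is smaller than the gap from the HOMO of partner B to the LUMO of partner A at B3LYP-D3(BJ)/def2-SVP, 6.4 eV.

Next, how does charge move between the partners? By bond order is meant the Wiberg bond order in the IAO basis, by charge the IAO charge, at B3LYP-D3(BJ)/def2-SVP. Partner A has given up 0.15 e of charge at the transition state, and partner B has taken up 0.15 e of charge at the transition state. Atom by atom, the nitrogen end of the dipole goes from -0.40 e on N3 at the reactant end of the path to -0.32 e on N3 at the transition state. On the alkene, the terminal carbon goes from -0.20 e on C4 at the reactant end of the path to -0.25 e on C4 at the transition state.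

Last question for these notes: how far have the bonds come? The saddle point has C7-C4 with a bond order of 0.43 and N3-C5 with a bond order of 0.16. Alongside them the same structure has C7-N9 with a bond order of 1.33 and C4-C5 with a bond order of 1.49. C7-C4 has covered 43% of the way to its product bond order, and N3-C5 has covered 15% of the way to its product bond order. On average the two forming bonds stand at 29% of their change in bond order. The blind forecast that the transition state would be early holds: this is an early transition state.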